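How high is the barrier when a ruthenium hydride hands its hydrogen to this ketone? The ketone is an indolyl dihydroquinolinone, and it meets a ruthenium hydride amine complex: `c1ccc2c(c1)N[C@H](c1c[nH:8]c3ccccc13)C[C:5]2=[O:3].[RuH:6]<-1<-2<-3<-4<-56(<-[cH]7[c]1(C)[cH]5[c]2([cH]3[c]47C)C)<-[NH2:7]CC[N]6S(C)(=O)=[O:4]>>c1ccc2c(c1)N[C@H](c1c[nH:8]c3ccccc13)C[C@H:5]2[OH:3].[Ru:6]<-1<-2<-3<-4<-56(<-[c]7([cH]5[c]4([cH]3[c]2(C)[cH]71)C)C)[NH:7]CC[N]6S(C)(=O)=[O:4]`. What happens here is the reduction of a carbonyl group by a ruthenium hydride and the amine bound beside it. Arrows mark atoms through which ligands lend electrons to the metal, and arrows from neighbouring carbons stand for one side-on hold. OrbMol v2 (a neural network potential) supplied the energies and structures. In the starting complex Ru6 carries mesitylene and a mesylated ethylenediamine. N7 is the amine nitrogen on Ru6, and C5 is the ketone carbon, bonded to the fused aromatic ring. By the drawing, C5-H6 and O3-H7 form while Ru6-H6 and N7-H7 break. The two molecules make up one complex at the start and at the end. The indole nitrogen carries H8, and O4 is a sulfonyl oxygen of the mesyl group.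

The forecaster was given the structures, the type of step, the method and a remark on the start, and no number. The forecaster judged mesitylene a strong neutral donor whose methyl groups made the metal electron-rich, leaving the hydride on Ru6 fairly ready to go. It reasoned that the mesyl group on the far nitrogen withdrew charge, which made the proton on N7 more acidic and helped the amido product, and it settled on a concerted outer-sphere step with H6 moving ahead of H7. It judged the carbonyl the weak partner, since the amine nitrogen ortho on the aromatic ring made the ketone behave like a vinylogous amide and left C5 poorly electrophilic. It reasoned that O3, a good hydrogen-bond acceptor, already held H7 tightly at the start, which lowered the reference minimum and raised the barrier somewhat, while contact between the aryl ring and the mesitylene partly offset the bulk of the substituted ring. It expected a modest barrier, as no charge moved far apart in the gas phase. It also expected an uphill step, as conjugation was lost and the metal ended unsaturated, with an alcohol hydrogen bond to the amido nitrogen or O4 recovering part of this. From the deactivated ketone and the endothermic step it concluded that the saddle point for hydride transfer came somewhat late, with Ru6-H6 only moderately stretched.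

Then the calculation. OrbMol v2 aims to copy ωB97M-V/def2-TZVPD; a small network trained at this level on similar steps corrected the electronic energies. The electronic energies hold no zero-point energy, and a hydrogen moves in this step. Energies are gas-phase electronic energy, counted from the starting minimum. The step has to clear an activation barrier of 26.8 kcal/mol. The barrier counts from a single conformer and arrangement of the partners, and a lower one is not ruled out. Counted from the start, the final form is 12.4 kcal/mol higher. The final form sits behind a return barrier of 14.4 kcal/mol. For the barrier the forecast was 11.0 kcal/mol, 15.8 kcal/mol too low. For the end minus the start the forecast came to 6.0 kcal/mol, 6.4 kcal/mol too low.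

Take the hydride: C5-H6 is 1.33 Å in the transition state, and at the transition state Ru6-H6 stands at 1.93 Å. The guess of 1.50 Å for C5-H6 at the saddle was 0.17 Å too long. On Ru6-H6 at the saddle the forecaster named 1.74 Å, which is 0.19 Å too short. Then the proton: at the saddle point O3-H7 is 1.50 Å, and at the saddle point N7-H7 is 1.08 Å. The angle Ru6-H6-C5 is 148° in the transition state, and the angle N7-H7-O3 is 154° at the saddle point. At the transition state Ru6-N7 comes to 2.11 Å, and at the saddle point O3-C5 reads 1.30 Å. The distance H8···O4 passes from 1.9 Å through 2.0 Å at the transition state to 1.9 Å. In the arrangement computed, the aromatic ring on C5 faces the ring ligand of Ru6. Bond lengths at the start and the end are left out, as too few were checked. A stop on the way, at an ion pair in which only the hydride has moved, is not ruled out by this method, and it would mean a second saddle point.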